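Let us start with what the forecaster had in front of it and what it lacked. Picture someone who sees the structures, the bonds that change, the level and the medium, and who sees no number of the calculation. The reaction as drawn is `C=[CH2:5].N[CH:1]=O>>[H][H].C=[CH:5][C:1](N)=O`. In this step, partner A is `N[CH:1]=O`, which bears C1 and H1, and partner B is `C=[CH2:5]`, which bears H5 and C5.

What can you read off these structures? C1 carries the nitrogen, the oxygen and H1, and C5 is a carbon of the double bond that carries H5. H1-H5 forms, C1-C5 forms, C1-H1 breaks and C5-H5 breaks. The reacting atoms C1, H1, H5 and C5 form a ring of four atoms at the transition state.

What would you reason from that alone? The forecaster argued that a ring of two carbons and two hydrogens would be hard to reach, since the hydrogens would have to migrate sideways while both carbons rehybridize. It expected this step to rank among the hardest concerted processes in organic chemistry. It thought the groups would help only modestly. The forecaster judged the overall change to be roughly thermoneutral, and it reasoned that the transition state should sit midway along the path. The forecaster reasoned that C1-H1 would be the weaker and more hydridic of the two bonds to carbon that break. It expected C1-H1 to be less extended at the transition state than C5-H5, which would have to stretch further before its hydrogen could be delivered. It guessed a figure for the barrier and a length for each of these two bonds, and it expected a central transition state.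

Now turn to the calculation. Does the path pause anywhere? The path has a single stage. Take the bond on partner A. The optimised structures have C1-H1 at 1.12 Å at the reactant end of the path and C1-H1 at 1.37 Å at the transition state. The forecast of 1.42 Å for C1-H1 came out 0.05 Å too long, which counts as a hit.

What about the bond on partner B? The computed path has C5-H5 at 1.10 Å at the reactant end of the path and C5-H5 at 1.39 Å at the transition state. The forecast of 1.58 Å for C5-H5 came out 0.19 Å too long. Set side by side, C1-H1 at the transition state, 1.37 Å, and C5-H5, 1.39 Å, are about the same.

Which distances belong to the bonds being made? The new carbon-carbon bond has C1-C5 at 1.75 Å at the transition state and C1-C5 at 1.50 Å at the product end of the path. The new bond between the hydrogens has H1-H5 at 1.07 Å at the transition state and H1-H5 at 0.76 Å at the product end of the path.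

Which atoms move in the passage over the top? The transition state has a single imaginary frequency of 1854i cm-1. Of the stretching of the four forming and breaking bonds in the imaginary mode, H1-H5 makes up 43%, while of the stretching of the four forming and breaking bonds in the imaginary mode, C5-H5 makes up 42%.

How far have the bonds come? Bond orders are Wiberg bond orders in the IAO basis and charges are IAO charges, at B3LYP-D3(BJ)/def2-SVP. For the bonds being made, the calculation finds a C1-C5 bond order of 0.61 at the transition state and an H1-H5 bond order of 0.23. For the bonds that break, you read a C1-H1 bond order of 0.48 and a C5-H5 bond order of 0.30. Counted as progress, C1-C5 has made 61% of its change in bond order, and H1-H5 has made 24% of its change in bond order. On the breaking side, C1-H1 has made 46% of its change in bond order, and C5-H5 has made 69% of its change in bond order. On average the four forming and breaking bonds stand at 50% of their change in bond order. The blind forecast that the transition state would be central holds: this is a central transition state.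

Does charge move between the partners? Partner B has given up 0.25 e of charge at the transition state, and partner A has taken up 0.25 e of charge at the transition state. Between the frontier orbitals of the partners, the gap from the HOMO of partner B to the LUMO of partner A at B3LYP-D3(BJ)/def2-SVP, 8.2 eV, is larger than the gap from the HOMO of partner A to the LUMO of partner B at B3LYP-D3(BJ)/def2-SVP, 7.2 eV.

Now you can ask what the step costs. Energies are given in electronic energy at ωB97M-V/def2-TZVP//B3LYP-D3(BJ)/def2-SVP in the gas phase, unless something else is named, and a barrier is counted from the separated molecules. What does it take to bend the two partners? The electronic distortion energy of partner A at B3LYP-D3(BJ)/def2-SVP in the gas phase, 56.1 kcal/mol, is larger than that of partner B, 30.6 kcal/mol. The interaction of the distorted partners comes in as well: the 56.1 kcal/mol of electronic energy to distort partner A, the 30.6 kcal/mol of electronic energy to distort partner B and the electronic interaction energy of 7.3 kcal/mol between them add up to the barrier of 94.0 kcal/mol in electronic energy above the separated molecules at B3LYP-D3(BJ)/def2-SVP in the gas phase. Between the two sides of the reaction, the calculation gives a reaction energy of 5.7 kcal/mol in electronic energy between the separate, relaxed molecules of the two sides at ωB97M-V/def2-TZVP//B3LYP-D3(BJ)/def2-SVP in the gas phase. At this level, the reaction is more uphill than the roughly thermoneutral change that the forecaster expected.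

And how high is the barrier? With the saddle point and the minima on both sides kept as optimised at B3LYP-D3(BJ)/def2-SVP, the barrier in electronic energy above the separated molecules in the gas phase comes to 94.0 kcal/mol at B3LYP-D3(BJ)/def2-SVP, 96.7 kcal/mol at M06-2X/def2-TZVP and 96.8 kcal/mol at ωB97M-V/def2-TZVP. The blind forecast of 95.0 kcal/mol for the barrier in electronic energy above the separated molecules at ωB97M-V/def2-TZVP//B3LYP-D3(BJ)/def2-SVP in the gas phase came out 1.8 kcal/mol too low, which counts as a hit.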